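At the reactant end of the path stand two partners: a six-membered carbon ring that bears a trimethylsilyl group, and a two-carbon alkyne that bears a chlorine. The reaction as drawn is `C[Si](C)(C)[C:8]1=[CH:4][CH:10]=[CH:2][CH2:7][CH2:3]1.Cl[C:11]#[CH:13]>>C[Si](C)(C)[c:8]1[cH:4][cH:10][cH:2][cH:7][cH:3]1.Cl[CH:11]=[CH2:13]`.

As drawn, from left to right, this step is a transfer of two hydrogens from a cyclohexadiene to an alkyne, drawn as one step.

In the ring, the silyl group stands on C8, which is doubly bonded to C4. C10 and C2 carry the second ring double bond, and a single bond joins C4 to C10. The remaining two ring atoms, C7 and C3, are neighbours; each carries two hydrogens, and C3 closes the ring on C8. In the alkyne, C11 bears the chlorine, C13 bears a hydrogen, and the two are triply bonded.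

Reading across the arrow, two bonds form and two break: H7 passes from C7 to C13, and H3 passes from C3 to C11. The right-hand side shows a benzene ring that keeps its silyl group on C8, and an alkene with the chlorine and the former H3 on C11 and with the former H7 on C13. C7-C3 gains double-bond character in that ring, and C11-C13 drops from a triple to a double bond.

For the bonds, by bond order is meant the Wiberg bond order in the IAO basis, by charge the IAO charge. For the energies, unless something else is named, an energy here is an electronic energy at B3LYP-D3(BJ)/def2-SVP in the gas phase and a barrier is counted from the complex of the two partners.

The atoms to watch are H7, with C7 and C13 as its two partners, and H3, with C3 and C11 as its two partners. Once 26% of the stretch of the path in which the bonds change lies behind, the electronic energy at B3LYP-D3(BJ)/def2-SVP in the gas phase has come to 21.8 kcal/mol above the complex of the two partners; H7-C13 measures 1.78 Å (bond order 0.11), H3-C11 measures 1.72 Å (0.12), H7-C7 measures 1.13 Å (0.82), C3-H3 measures 1.13 Å (0.81).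

Where does the transition state lie? The transition state comes at 43% of the stretch of the path in which the bonds change.

How high does it stand? The calculation assigns it a barrier that comes to 25.7 kcal/mol in electronic energy above the complex of the two partners at B3LYP-D3(BJ)/def2-SVP in the gas phase. Beside it stands a barrier that comes to 35.9 kcal/mol in electronic energy above the complex of the two partners at ωB97M-V/def2-TZVP//B3LYP-D3(BJ)/def2-SVP in the gas phase.

How far have the four changing bonds come at that saddle point? Early or late is judged here by the bond orders: on average the four forming and breaking bonds have come 30% of their way at the transition state (early under 40%, late over 60%), which makes it early; the place on the way, in per cent of the stretch, is a second measure.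

And how do the two forming bonds, H7-C13 and H3-C11, stand against each other there? At the transition state, H3-C11 and H7-C13 are about equally far along.

Do the two breaking bonds on the ring, C3-H3 and H7-C7, change together or one after the other? Along the path C3-H3 and H7-C7 change together. Along the path the bonds change in one stage.

The same four bonds are the ones to read at the next point: H7-C7 and C3-H3 on the ring, H7-C13 and H3-C11 on the pair C11 and C13. Once 73% of the stretch of the path in which the bonds change lies behind, the electronic energy at B3LYP-D3(BJ)/def2-SVP in the gas phase has come to 15.7 kcal/mol below the complex of the two partners; H7-C13 measures 1.10 Å (bond order 0.83), H3-C11 measures 1.09 Å (0.82), H7-C7 measures 1.74 Å (0.09), C3-H3 measures 1.64 Å (0.11).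

At 73% of that stretch the path is not yet at its end: the energy there lies 47.1 kcal/mol above the minimum at the product end of the path. The step as drawn carries a -62.8 kcal/mol reaction energy in electronic energy between the minima at the two ends of the path at B3LYP-D3(BJ)/def2-SVP in the gas phase.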